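`C[c:10]1[n:8][cH:6][cH:2][n:3][n:11]1.CN(C)/[CH:5]=[CH:7]/C=O`

Two bonds have to form, C10-C5 and C2-C7, and I read them off the drawn step: `C[c:10]1[n:8][cH:6][cH:2][n:3][n:11]1.CN(C)/[CH:5]=[CH:7]/C=O>>CN(C)[C@@H:5]1[C@@:10]2(C)[N:8]=[CH:6][C@H:2]([N:3]=[N:11]2)[C@H:7]1C=O`. The step drawn here, read from left to right, is a Diels-Alder reaction of an azine with an alkene. I take stock of the atoms. The ring of `C[c:10]1[n:8][cH:6][cH:2][n:3][n:11]1` has six atoms: C10, N8, C6, C2, N3 and N11. C10 carries the methyl group. C10 and C2 stand across the ring from each other, with N8 and C6 on one side and N11 and N3 on the other. In `CN(C)/[CH:5]=[CH:7]/C=O`, C5 carries the dimethylamino group and C7 carries the formyl group. C5 and C7 are the two ends of the double bond, so C5 goes to C10 and C7 goes to C2. C5-C7 drops to a single bond. N11-N3 rises to a double bond. N8-C6 rises to a double bond. C10-N11, C10-N8, N3-C2 and C6-C2 each drops to a single bond. C10 and C2 end up joined by three two-atom bridges: N8 and C6, N11 and N3, C5 and C7. That settles the bookkeeping. Now I fix my terms. Energies are given in electronic energy at B3LYP-D3(BJ)/def2-SVP in the gas phase, unless something else is named, and a barrier is counted from the complex of the two partners. Charges are IAO charges and bond orders are Wiberg bond orders in the IAO basis.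

Do the two new bonds change together or one after the other? Along the path C2-C7 changes before C10-C5. The path runs in one stage. At which point of the path does each new bond reach the middle of its change? C2-C7 reaches half of its change at 41% of the stretch of the path in which the bonds change, and C10-C5 reaches half of its change at 70% of that stretch.

I go along the path now. I hold C2 and C7 against C10 and C5. At 27% of the stretch of the path in which the bonds change the electronic energy at B3LYP-D3(BJ)/def2-SVP in the gas phase is 26.3 kcal/mol above the complex of the two partners, with C10-C5 at 2.60 Å (bond order 0.09), C2-C7 at 2.15 Å (0.25). Where does the transition state lie? The transition state comes at 50% of the stretch of the path in which the bonds change. How far have the bond changes come there? Judged by how far the bond changes have come at the transition state, 46% on average (under 40% early, over 60% late), the transition state is central; the per cent of the stretch says where it lies on the way, which is another measure. Which of the two new bonds has come further? At the transition state, C10-C5 is less advanced than C2-C7. How high does that saddle point stand? The calculation gives a barrier in electronic energy above the complex of the two partners at B3LYP-D3(BJ)/def2-SVP in the gas phase that comes to 33.4 kcal/mol. Beside it I set a barrier in electronic energy above the complex of the two partners at ωB97M-V/def2-TZVP//B3LYP-D3(BJ)/def2-SVP in the gas phase that comes to 35.8 kcal/mol.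

Next I look at C10-C5 and C2-C7 again. At 76% of the stretch of the path in which the bonds change the electronic energy at B3LYP-D3(BJ)/def2-SVP in the gas phase is 29.8 kcal/mol above the complex of the two partners, with C10-C5 at 2.08 Å (bond order 0.50), C2-C7 at 1.62 Å (0.85). At 76% of that stretch the path is not yet at its end: the energy there lies 13.5 kcal/mol above the minimum at the product end of the path. The calculation closes with a reaction energy of 16.3 kcal/mol in electronic energy between the minima at the two ends of the path at B3LYP-D3(BJ)/def2-SVP in the gas phase. On the same geometries the more reliable ωB97M-V/def2-TZVP gives this step a reaction energy of +7.2 kcal/mol.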